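Notes to self on a fragmentation step. What the forecaster could see: the drawn structures, the list of bonds that change, the level of theory and the medium. What it could not see: any number from the calculation.

The reaction is `C[C:7](=O)[C@:4](C)(N)[CH2:5][OH:6]>>C[C:4](N)=[CH2:5].C[C:7](=O)[OH:6]`. The reactant `C[C:7](=O)[C@:4](C)(N)[CH2:5][OH:6]` carries an acetyl group, a methyl group, an amino group and a hydroxymethyl group on C4. Between reactant and products, C7-O6 forms, C4-C7 breaks and C5-O6 breaks. In the drawn products C4-C5 rises to a double bond. The products are `[CH2:5]=[C:4](C)N` and `C[C:7](=O)[OH:6]`. The reacting atoms O6, C5, C4 and C7 form a ring of four atoms at the transition state.

Now the forecast. The forecaster reasoned that a four-membered array of this kind would give poor orbital overlap. It reasoned that the forming carbon-oxygen bond would have to approach the carbonyl carbon while the breaking carbon-oxygen bond was still partly present, so the barrier should be high. The forecaster thought the amino group on C4 would soften this, since its lone pair could stabilise the incipient double bond. The methyl groups on C4 and C7 were expected to add a small amount of the same help. The forecaster judged that nothing would accelerate the step strongly. For the geometry, the forecaster pictured O6 roughly between C5 and C7 in a balanced exchange. It reasoned that the breaking carbon-oxygen bond would be somewhat longer than the forming one, because the oxygen would already be committed to the carbonyl carbon. The forecaster concluded from that balance that the transition state should be central.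

Now the calculation, geometry before energies. At the saddle point the calculation gives C7-O6 at 1.71 Å and C4-C7 at 1.92 Å and C5-O6 at 1.97 Å at the transition state. A convention to keep in mind for the next lines: by bond order is meant the Wiberg bond order in the IAO basis, by charge the IAO charge, at B3LYP-D3(BJ)/def2-SVP on the data set's geometries. The calculation gives a bond order of 0.56 for C7-O6 at the transition state, a bond order of 0.47 for C4-C7 and a bond order of 0.38 for C5-O6. For the bond between the two carbons of the enamine it gives a bond order of 1.27 for C4-C5. On how far the changing bonds have come: the three forming and breaking bonds have made 54% of their change in bond order on average. The calculation also gives a synchronicity of 0.93 at the transition state. The charges at the two atoms of the new bond come out as a charge of 0.44 e on C7 at the transition state and a charge of -0.57 e on O6.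

For the energies, the convention: unless something else is named, an energy here is an electronic energy at B3LYP-D3/TZVP in the gas phase, and a barrier is counted from the reactant as the data set optimised it on its own. Bond orders and charges are ours, at B3LYP-D3(BJ)/def2-SVP on the geometries of the RGD1 data set; the energies are that set's own, at B3LYP-D3/TZVP; the set assigned the saddle point to this reaction with a trained classifier, and it reports no path followed from it at a DFT level. For the forward direction the calculation gives a barrier in electronic energy at B3LYP-D3/TZVP in the gas phase (above the reactant as the data set optimised it on its own) that comes to 63.4 kcal/mol. Between the two sides it gives a reaction energy of 3.2 kcal/mol in electronic energy at B3LYP-D3/TZVP in the gas phase (between the molecules of the two sides, each as the data set optimised it on its own). For the way back it gives a 60.2 kcal/mol reverse barrier in electronic energy at B3LYP-D3/TZVP in the gas phase (above the separate products, each as the data set optimised it on its own).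

The verdicts, item by item. On the barrier: the blind forecast of 58.0 kcal/mol for the barrier in electronic energy at B3LYP-D3/TZVP in the gas phase (above the reactant as the data set optimised it on its own) lies 5.4 kcal/mol under the calculated value. On the forming carbon-oxygen bond: the blind forecast of 1.85 Å for C7-O6 at the transition state is 0.14 Å longer than the calculated value and counts as a hit. On the breaking carbon-oxygen bond: the forecast of 2.05 Å for C5-O6 is 0.08 Å longer than the calculated value and counts as a hit. On the position of the transition state: the blind forecast that the transition state would be central holds: this is a central transition state.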